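At the reactant end of the path, before any bond has started to change, two molecules are present, and the reaction as drawn is `C[C:7](C)=[S+:8][O-:2].O=C/[CH:6]=[CH:9]/C(F)(F)F>>C[C:7]1(C)[S:8][O:2][C@H:9](C(F)(F)F)[C@H:6]1C=O`. The step drawn here, read from left to right, is a 1,3-dipolar cycloaddition of a sulfine (a thiocarbonyl oxide) to an alkene. The sulfine `C[C:7](C)=[S+:8][O-:2]` supplies a chain of three atoms: C7, S8 and O2. C7 carries two methyl groups and is joined to S8 by a double bond. S8 carries a formal positive charge and is joined by a single bond to O2, which carries a formal negative charge. The alkene `O=C/[CH:6]=[CH:9]/C(F)(F)F` supplies two atoms, C6 and C9, joined by a double bond with its two substituents drawn trans. C6 bears a hydrogen and a formyl group, and the carbon of that group is bonded directly to C6. C9 bears a hydrogen and a trifluoromethyl group. Every one of these groups stays on its atom through the step, and no hydrogen moves.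

Two bonds form, and each joins one molecule to the other. C7-C6 links the carbon with the two methyl groups to the carbon with the formyl group. O2-C9 links the terminal oxygen to the carbon with the trifluoromethyl group. The two ends of the three-atom chain thus add across the double bond of the alkene. No bond breaks as drawn. C7-S8 drops to a single bond, and C6-C9 drops to a single bond. S8-O2 is drawn as a single bond on both sides of the arrow. The formal charges on S8 and O2 are absent from the product `C[C:7]1(C)[S:8][O:2][C@H:9](C(F)(F)F)[C@H:6]1C=O`, a neutral ring of five atoms that runs C7, S8, O2, C9, C6 and back to C7. In that ring C7 keeps both methyl groups, while the neighbouring atoms C6 and C9 carry the formyl and the trifluoromethyl group, each with a defined configuration as drawn.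

Between these two ends the path crosses a saddle point at which the reacting atoms form a ring of five atoms, and its shape is exo, with the formyl group s-trans to the C6-C9 double bond. How far have the two forming bonds come at that point? How far a bond has come means the share that it has made of its change in Wiberg bond order between the path's two ends; energies are electronic, at B3LYP-D3(BJ)/def2-SVP, in the gas phase, counted from the complex of the two partners. The barrier comes to 15.5 kcal/mol, the reaction energy to -26.6 kcal/mol. The saddle point has C7-C6 at 2.42 Å (bond order 0.28) and O2-C9 at 1.90 Å (bond order 0.46). On the mean the two forming bonds have come 38% of their way at the saddle point; the 299 steps of its class computed alike show a median of 37%, eight of ten between 33% and 39%: this step lies at the upper edge of that span, within a point of its end. Halved at the median of their reaction energies, -30.6 kcal/mol, these steps show a median of 36% at the saddle points of the more downhill half and of 38% in the other half: in this class the bonds have come less far at the saddle points of the more downhill steps; this step is of the less downhill half. Beside two other classes computed alike, from the most downhill on, each with its median reaction energy and the median of how far the bonds have come at its saddle points: a 1,3-dipolar cycloaddition of an azomethine ylide to an alkyne, 123 steps: -67.2 kcal/mol, 21%; this step's class, 299 steps: -30.6 kcal/mol, 37%; a loss of dihydrogen from a five-membered ring (a 1,4-elimination across the ring), 128 steps: +10.1 kcal/mol, 47%. On a next step of this step's class allow for 4 points to either side of the class's median: eight of ten or more of its steps lie within that; less far the more downhill that next step is. Oxidised sulfur needs a larger basis than def2-SVP. With the geometries unchanged, a better level, ωB97M-V/def2-TZVP, gives this step a barrier of 23.6 kcal/mol and a reaction energy of -23.8 kcal/mol. At ωB97M-V/def2-TZVP the median reaction energy for this step's class would be about -27 kcal/mol in place of -30.6 kcal/mol.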